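`[CH2:7]=[N+:6]=[N-:3].Fc1ccc([C:5]#[CH:1])cc1>>Fc1ccc([C:5]2=[CH:1][CH2:7][N:6]=[N:3]2)cc1`

`[CH2:7]=[N+:6]=[N-:3].CCO[C:5]#[CH:1]>>CCO[C:5]1=[CH:1][CH2:7][N:6]=[N:3]1`

The two reactions drawn here belong to one class: read from left to right, each is a 1,3-dipolar cycloaddition of a diazo compound to an alkyne.

The single change between the two structures is the group on C5 of the alkyne. In the 4-fluorophenyl member a benzene ring is attached there through one ring carbon, with fluorine para to that carbon; in the ethoxy member an oxygen atom is attached there, and that oxygen carries an ethyl group. The other partner is diazomethane in both members: its methylene carbon C7 is double-bonded to the central nitrogen N6, which bears a formal positive charge, and N6 is double-bonded to the terminal nitrogen N3, which bears a formal negative charge. The triple bond of the alkyne joins C5 to C1, and C1 carries a hydrogen. In both members two bonds form, C7-C1 and N3-C5, and no bond is drawn as breaking. C7-N6 drops to a single bond, and C1-C5 drops to a double bond. The changed group sits directly on C5, an atom that gains a bond. Each product is a five-membered ring of C5, C1, C7, N6 and N3, in which C7 is the one ring atom carrying two hydrogens and the two nitrogen atoms are doubly bonded.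

A barrier means, for both members, the height above the separated molecules; no structure is optimised anew for either level: the geometries are those of B3LYP-D3(BJ)/def2-SVP; at 1.0 kcal/mol or less a gap counts as too close to call; the numbers compared are electronic energies in the gas phase.

At B3LYP-D3(BJ)/def2-SVP one finds a barrier of 13.1 kcal/mol for the 4-fluorophenyl member and of 14.0 kcal/mol for the ethoxy member: the two lie 0.9 kcal/mol apart, too close to call.

At ωB97M-V/def2-TZVP, the 4-fluorophenyl member has a barrier of 17.1 kcal/mol and the ethoxy member one of 18.2 kcal/mol: the 4-fluorophenyl member has the lower barrier, by 1.1 kcal/mol.

With the change of level the 4-fluorophenyl member's barrier moves by +4.0 kcal/mol and the ethoxy member's by +4.2 kcal/mol; with its sign, as the ethoxy member's barrier less the 4-fluorophenyl member's, the gap reads +0.9 kcal/mol and then +1.1 kcal/mol: a move of 0.2 kcal/mol.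

For the 560 pairs counted in this class, which 484 reactions make up, a barrier's move has a median size of 3.5 kcal/mol, a gap's move one of 0.4 kcal/mol, and eight of ten gaps move by no more than 1.0 kcal/mol; of the 403 pairs with a called gap at B3LYP-D3(BJ)/def2-SVP the order is the same at ωB97M-V/def2-TZVP for 370, the other way round for 6 and too close to call for 27; this pair is one of those counted.

With a further pair of the class in view, take the gap at B3LYP-D3(BJ)/def2-SVP as the estimate of the gap at ωB97M-V/def2-TZVP, usually to within 1.0 kcal/mol; a barrier by itself moves by 3.5 kcal/mol in the median, at least twice as far as a gap (0.4 kcal/mol); these numbers are on the change of level alone, not on how true either level is.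

This pair's own move of the gap, 0.2 kcal/mol, lies within the 1.0 kcal/mol that covers eight cases of ten; the order of the two is too close to call at B3LYP-D3(BJ)/def2-SVP and called at ωB97M-V/def2-TZVP, with the 4-fluorophenyl member the lower.

How often such an estimate holds was counted on some computed cases of the class; for further cases it may hold less often.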